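`C[C:5](=[NH:1])[O:9][CH2:6]/[CH:4]=[CH:8]/c1ccccc1F`

Notes to self, reading the drawing. C5 carries a methyl group, a double bond to N1, which bears one hydrogen, and a single bond to O9. O9 is tied to the methylene carbon C6. C6 is joined to C4, and C4 is doubly bonded to C8. C8 bears one hydrogen and a phenyl ring with a fluorine on the ortho carbon.

The reaction as drawn: `C[C:5](=[NH:1])[O:9][CH2:6]/[CH:4]=[CH:8]/c1ccccc1F>>C[C:5]([NH:1][C@@H:8](c1ccccc1F)[CH:4]=[CH2:6])=[O:9]`.

The step drawn here, read from left to right, is a [3,3]-sigmatropic rearrangement of an allylic imidate to an amide (the Overman type).

Reading the two sides against each other, N1-C8 forms and O9-C6 breaks. C5-O9 rises to a double bond and N1-C5 drops to a single bond. C6-C4 rises to a double bond and C4-C8 drops to a single bond. At the transition state the reacting atoms form a ring of six atoms, a chair.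

From these structures the step should be strongly exothermic, since a weak carbon-nitrogen double bond and a carbon-oxygen single bond would be traded for an amide carbonyl and a carbon-nitrogen single bond. The forecaster reasoned that such a step should have an early transition state. It reasoned that O9-C6 would lengthen substantially before N1-C8 got far, since the aryl-bearing allyl fragment should tolerate partial positive charge. The forecaster expected a single concerted stage through one transition state. The forecaster thought the aryl group on C8 would stabilise the cationic or radical character developing there. It expected the barrier to be slightly lowered by that group.

Now along the path, from the reactant end onward. What follows is electronic energy at B3LYP-D3(BJ)/def2-SVP in the gas phase, with each barrier counted from the minimum at the reactant end of the path, wherever nothing else is named. The bond orders are of Wiberg's kind, in the IAO basis.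

Start with N1-C8 and O9-C6: the point at 23% of the stretch of the path in which the bonds change has an electronic energy at B3LYP-D3(BJ)/def2-SVP in the gas phase of 32.2 kcal/mol above the minimum at the reactant end of the path, with 2.33 Å for N1-C8 (bond order 0.13), 1.77 Å for O9-C6 (0.64).

Where does the transition state lie? The transition state is reached at 43% of the stretch of the path in which the bonds change. On the position of the saddle point, the blind forecast that the transition state would be early does not hold: at the transition state the two forming and breaking bonds stand, on average, at 47% of their change in bond order; under 40% counts as early and over 60% as late, so it is central; the per cent of the stretch measures something else, the place on the way.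

How high is it? The calculation returns a 41.2 kcal/mol barrier at ωB97M-V/def2-TZVP//B3LYP-D3(BJ)/def2-SVP in the gas phase, in electronic energy, above the minimum at the reactant end of the path. Beside it stands a 36.8 kcal/mol barrier at B3LYP-D3(BJ)/def2-SVP in the gas phase, in electronic energy, above the minimum at the reactant end of the path. The blind forecast of 27.0 kcal/mol for the barrier in electronic energy above the minimum at the reactant end of the path at B3LYP-D3(BJ)/def2-SVP in the gas phase lies 9.8 kcal/mol under the calculated value.

Do the bonds change together or one after the other? O9-C6 has made half of its change by 36% of the stretch of the path in which the bonds change. N1-C8 has made half of its change by 56% of that stretch. The blind forecast that O9-C6 would change before N1-C8 along the path has the numbers leaning in its favour: they put O9-C6 ahead, though not by enough on every measure for a firm call.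

As to the course of the change overall, the forecast that the path would run in one stage holds: along the path the bonds change in one stage.

Back to N1-C8 and O9-C6: the point at 99% of the stretch of the path in which the bonds change has an electronic energy at B3LYP-D3(BJ)/def2-SVP in the gas phase of 13.0 kcal/mol above the minimum at the reactant end of the path, with 1.58 Å for N1-C8 (bond order 0.89), 2.43 Å for O9-C6 (0.03).

The point at 99% of that stretch is not the path's end: its energy stands 25.2 kcal/mol above the minimum at the product end of the path. The step comes out at a -12.2 kcal/mol reaction energy at B3LYP-D3(BJ)/def2-SVP in the gas phase, in electronic energy, between the minima at the two ends of the path.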